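`CC(=O)OC[C@@H:3](C)[c:6]1[n:8][o:1][c:7](=O)[o:4]1`

Question: what stands on each side of this step, and which bonds between the labelled atoms are new or gone?

C3 is a stereocentre bearing a hydrogen, a methyl group and a methylene group that carries the acetate ester group, and its fourth bond runs to C6 of the ring in `CC(=O)OC[C@@H:3](C)[c:6]1[n:8][o:1][c:7](=O)[o:4]1>>CC(=O)OC[C@@H:3](C)[N:8]=[C:6]=[O:4].O=[C:7]=[O:1]`.

The step drawn here, read from left to right, is a loss of carbon dioxide from a dioxazolone to an isocyanate (the Lossen type).

The left side is one molecule, whose five-membered ring runs C6, N8, O1, C7, O4 and back to C6, with a carbonyl oxygen on C7. As drawn, C3 and N8 are both bonded to C6, and N8 is the ring nitrogen, bonded to O1.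

The right side is two molecules. One is the isocyanate, in which N8 is double-bonded to C6 and C6 is double-bonded to O4. The other is carbon dioxide, built from C7, O1 and the carbonyl oxygen of the ring.

One bond is new: C3-N8 forms, and C3 passes from C6 to N8. Three bonds are gone: C3-C6 breaks, N8-O1 breaks and C7-O4 breaks. C6-O4 rises to a double bond. O1-C7 rises to a double bond.

Each reaction energy is taken between the separate, relaxed molecules of the two sides; all energies are electronic energies in the gas phase; one set of geometries, optimised at B3LYP-D3(BJ)/def2-SVP, serves both levels.

For this step the calculation gives a reaction energy of -39.4 kcal/mol at M06-2X/def2-TZVP and of -37.9 kcal/mol at ωB97M-V/def2-TZVP, a shift of +1.5 kcal/mol.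

In this class, with 256 steps counted, the shift has its median at +1.6 kcal/mol; +1.4 kcal/mol to +1.9 kcal/mol holds eight of ten; among those counted, this step lies inside that span.

For a further step in this class, its reaction energy at M06-2X/def2-TZVP plus 1.6 kcal/mol stands for the one at ωB97M-V/def2-TZVP, usually to within 0.3 kcal/mol (how far that span reaches from its median); the margin tells how well the one level can stand in for the other in this class, not how accurate either is.

Applied to this step, the rule turns -39.4 kcal/mol into -37.8 kcal/mol (plus 1.6 kcal/mol), against -37.9 kcal/mol at ωB97M-V/def2-TZVP, 0.1 kcal/mol away, inside the margin.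

How often such an estimate holds was counted on some computed cases of the class; for further cases it may hold less often.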